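A: The forecaster thought at once of two three-membered rings that should open as a six-membered ring closes. That is what one would expect on seeing `O=[C:7]1N[N:1]1[CH:4]1C[CH2:6]1` beside `O=[C:7]1N[N:1]=[CH:4]C[CH2:6]1`.

B: What do the drawings themselves fix?

A: In the reactant N1 belongs to a three-membered ring with C7 and the other nitrogen, and it carries the cyclopropyl carbon C4. Between reactant and product C6-C4 breaks, C7-N1 breaks and C6-C7 forms. C4-N1 rises to a double bond. The four reacting atoms make a four-membered ring at the saddle point.

B: And the forecaster's argument on the height of the barrier?

A: The forecaster reasoned that opening both small rings should put the product well below the reactant. It reasoned that shifting an alkyl carbon from one partner to another should carry an intrinsic cost. It thought that the lone pair on N1 and the carbonyl group on C7 would help, so the barrier was expected to be below that of an unassisted cyclopropane opening.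

B: What about the two breaking bonds?

A: The forecaster argued that C6 should leave C4 before the lone pair on N1 could build the double bond, so C6-C4 was expected to be considerably stretched. The forecaster pictured C7-N1 as weak in its small ring and pushed open by the approaching C6, so that bond should be lengthened too.

B: And the position of the transition state?

A: The forecaster judged that the driving force would pull it toward the reactant side while the geometric demand would push it toward the product side. It concluded that the transition state should be central.

B: Then the geometry.

A: The calculation gives lengths of 1.86 Å for C6-C4 and 1.61 Å for C7-N1 and 2.01 Å for C6-C7 at the transition state.

B: Lengths alone say only so much about bonding. Which measure do you use?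

A: A word on terms: by bond order is meant the Wiberg bond order in the IAO basis, by charge the IAO charge, at B3LYP-D3(BJ)/def2-SVP on the data set's geometries. For the two breaking bonds the calculation gives that the bond order of C7-N1 at the transition state, 0.61, is larger than that of C6-C4, 0.40. The new bond appears as C6-C7 with a bond order of 0.45 at the transition state, and beside it stands C4-N1 with a bond order of 1.20.

B: How far has each bond changed?

A: On the breaking pair: C6-C4 has made 58% of its change in bond order, and C7-N1 has made 42% of its change in bond order. On the forming bond: C6-C7 has made 46% of its change in bond order. On all three: the three forming and breaking bonds have made 49% of their change in bond order on average.

B: Where does the charge sit in the four-membered ring?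

A: The calculation finds C6 with a charge of -0.36 e and C7 with a charge of 0.48 e. The other two ring atoms are N1 with a charge of -0.30 e and C4 with a charge of 0.14 e.

B: Now the energies. What is the convention?

A: For all of them, barriers are counted from the reactant as the data set optimised it on its own; unless something else is named they are given in electronic energy, in the gas phase, at B3LYP-D3/TZVP. Bond orders and charges are ours, at B3LYP-D3(BJ)/def2-SVP on the geometries of the RGD1 data set; the energies are that set's own, at B3LYP-D3/TZVP; the set assigned the saddle point to this reaction with a trained classifier, and it reports no path followed from it at a DFT level. The data set lists this step in the opposite direction: the side told here as the reactant is the one that it lists as the product, and the barrier told here is counted from the data set's own energies of the saddle point and of that side.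

B: How high is the saddle point?

A: The calculation gives a barrier of 58.6 kcal/mol in electronic energy at B3LYP-D3/TZVP in the gas phase (above the reactant as the data set optimised it on its own).

B: And the two sides against each other?

A: The calculation gives a reaction energy in electronic energy at B3LYP-D3/TZVP in the gas phase (between the molecules of the two sides, each as the data set optimised it on its own) that comes to -61.0 kcal/mol. For the way back it gives a reverse barrier in electronic energy at B3LYP-D3/TZVP in the gas phase (above the product as the data set optimised it on its own) that comes to 119.5 kcal/mol.

B: Go through the verdicts, beginning with the barrier.

A: On the barrier: the blind forecast of 31.0 kcal/mol for the barrier in electronic energy at B3LYP-D3/TZVP in the gas phase (above the reactant as the data set optimised it on its own) was 27.6 kcal/mol too low.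

B: The cyclopropane bond?

A: On C6-C4: the blind forecast of 2.05 Å for C6-C4 at the transition state was 0.19 Å too long.

B: The bond of the nitrogen ring?

A: On C7-N1: the forecast of 1.90 Å for C7-N1 was 0.29 Å too long.

B: And the position of the saddle point?

A: On that: the blind forecast that the transition state would be central holds: the saddle point is central.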